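`[O:7]=[CH2:3].[H]/N=C(\N)[O:2][CH:1]=C`

The bonds to make and break run between the labelled atoms C1, O2, C3 and O7 in `[O:7]=[CH2:3].[H]/N=C(\N)[O:2][CH:1]=C>>[H]/N=C(\N)[O:2][CH2:3][O:7][CH:1]=C`. The steps classed with this one are steps that start from two molecules, taken from a public data set and computed anew; they share one pattern of bonds with it: two carbon-oxygen bonds form, a carbon-oxygen bond breaks and a carbon-oxygen double bond becomes a single bond. The class takes in which changing bonds share an atom and leaves out all else in a structure; in size the members go up to 10 non-hydrogen atoms.

C3-O2 and C1-O7 have to be made, C1-O2 has to be broken, and C3-O7 drops to a single bond. One partner is formaldehyde, `[CH2:3]=[O:7]`: C3 carries two hydrogens and its double bond to O7, and nothing else. The other partner, `[H]/N=C(\N)[O:2][CH:1]=C`, is built round a central carbon with three heteroatoms on it: a nitrogen carrying one hydrogen on a double bond, an amino group on a single bond, and O2 on a single bond. O2 joins that carbon to C1. C1 is the inner carbon of a vinyl group: it carries one hydrogen and a double bond to a terminal methylene. Neither partner has a ring, and neither carries a formal charge as drawn. At the saddle point C1, O2, C3 and O7 form a ring of four atoms. In the product, `[H]/N=C(\N)[O:2][CH2:3][O:7][CH:1]=C`, C3 is a methylene carrying O2 and O7, and C1 carries O7 where it carried O2, beside its hydrogen and its double bond.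

Gas phase, electronic energies, barriers from the separated molecules; the geometries come from B3LYP-D3(BJ)/def2-SVP. -5.7 kcal/mol: by so much this step's barrier moves from B3LYP/def2-SVP, 66.2 kcal/mol, to B3LYP-D3(BJ)/def2-SVP, 60.5 kcal/mol. Its class, 102 steps computed alike, has a median of -4.5 kcal/mol for that change, with eight of ten from -6.0 kcal/mol to -3.7 kcal/mol: this step lies inside that span. What carries over to a next step computed alike is the barrier at B3LYP/def2-SVP plus the class's median, with an allowance of 1.5 kcal/mol, as an estimate of the barrier at B3LYP-D3(BJ)/def2-SVP: eight of ten or more of the counted steps lay inside. If nothing is added, this step's barrier at B3LYP/def2-SVP is 5.7 kcal/mol off the one at B3LYP-D3(BJ)/def2-SVP; once the median is added the distance is 1.2 kcal/mol (the sum: 61.7 kcal/mol): within the allowance. This step is itself among the 102 steps counted.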